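What happens to the barrier of this ring closure when the methoxymethyl group on the alkyne is exchanged for a dimethoxyboryl group?

Start with the drawing. The methoxymethyl member is `C[C:2]#[N+:7][O-:6].COC[C:8]#[CH:5]>>COC[c:8]1[o:6][n:7][c:2](C)[cH:5]1`, and the dimethoxyboryl member is `C[C:2]#[N+:7][O-:6].COB(OC)[C:8]#[CH:5]>>COB(OC)[c:8]1[o:6][n:7][c:2](C)[cH:5]1`. Both share the same partner, `C[C:2]#[N+:7][O-:6]`. Its carbon C2 meets the alkyne carbon C5, which carries only hydrogen, and its oxygen O6 meets the alkyne carbon C8. Two bonds form, C2-C5 and O6-C8. The product ring holds five atoms.

The group that differs stands directly on C8, an atom that gains a bond. In the dimethoxyboryl member boron is bonded straight to C8. In the methoxymethyl member a saturated carbon stands there, carrying the ether oxygen.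

The forecaster reasoned that the empty p orbital on boron would pull density out of the triple bond. The forecaster expected boron to stabilize the negative charge developing on C8 as C2 bonds to C5. It thought the two methoxy groups on boron would temper this pull. The methoxymethyl group would offer no conjugation and only a mild inductive pull through one saturated carbon. The forecaster expected the dimethoxyboryl member to have the lower barrier, and it guessed the size of the gap as well.

Unless something else is named, barriers are counted from the separated molecules and given in electronic energy, in the gas phase, at ωB97M-V/def2-TZVP//B3LYP-D3(BJ)/def2-SVP. The blind forecast that the dimethoxyboryl member would have the lower barrier holds: the barrier in electronic energy above the separated molecules at ωB97M-V/def2-TZVP//B3LYP-D3(BJ)/def2-SVP in the gas phase for the methoxymethyl member, 13.3 kcal/mol, is higher than that for the dimethoxyboryl member, 11.7 kcal/mol. On the size of the gap, the blind forecast of 3.0 kcal/mol for the gap by which the dimethoxyboryl member would lie below the other, both barriers taken in electronic energy above the separated molecules at ωB97M-V/def2-TZVP//B3LYP-D3(BJ)/def2-SVP in the gas phase, came out 1.4 kcal/mol too large, which counts as a hit. Set the two members side by side, and the barrier in electronic energy above the separated molecules at ωB97M-V/def2-TZVP//B3LYP-D3(BJ)/def2-SVP in the gas phase of the methoxymethyl member lies 1.6 kcal/mol above that of the dimethoxyboryl member.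

Now look at the transition states themselves. Charges are IAO charges and bond orders are Wiberg bond orders in the IAO basis, at B3LYP-D3(BJ)/def2-SVP. The transition state is early in both members. Take the two new bonds, C2-C5 and O6-C8, along with the atoms of the dipole: the two members are about the same in the share of its change in bond order that C2-C5 has made, the share of its change in bond order that O6-C8 has made, the charge on C2 and the charge on O6, all at the transition state.

Next come the two alkyne carbons. At C8, the atom that carries the varied group, the charge on C8 at the transition state of the dimethoxyboryl member, -0.11 e, is more negative than that at the transition state of the methoxymethyl member, -0.01 e. On its neighbour C5, the charge on C5 at the transition state of the methoxymethyl member, -0.26 e, is more negative than that at the transition state of the dimethoxyboryl member, -0.22 e.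

The step ends in the closed ring, and the reaction energy in electronic energy between the separate, relaxed molecules of the two sides at ωB97M-V/def2-TZVP//B3LYP-D3(BJ)/def2-SVP in the gas phase for the methoxymethyl member, -85.4 kcal/mol, is lower than that for the dimethoxyboryl member, -80.1 kcal/mol.

Finally, set the barriers you have just seen beside one more pair: the barrier in electronic energy above the separated molecules at B3LYP-D3(BJ)/def2-SVP in the gas phase for the methoxymethyl member, 9.3 kcal/mol, is higher than that for the dimethoxyboryl member, 6.5 kcal/mol.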